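`FC(F)[CH2:5][OH:8].C/[N:4]=[CH:9]/C1CCC1`

Trust nothing that the drawing does not show. C5 carries the hydroxyl oxygen O8, the hydrogen H5 and a difluoromethyl group. H8 sits on O8. In the other molecule, C9 carries a cyclobutyl group and a double bond to N4, and N4 bears a methyl group. The step as drawn is `FC(F)[CH2:5][OH:8].C/[N:4]=[CH:9]/C1CCC1>>FC(F)[CH:5]=[O:8].C[NH:4][CH2:9]C1CCC1`. As drawn, from left to right, this step is an uncatalysed transfer of two hydrogens from an alcohol to an imine. H5-C9 and H8-N4 form, while H5-C5 and O8-H8 break. C5-O8 rises to a double bond, and C9-N4 drops to a single bond.

The forecaster reasoned that the difluoromethyl group would make C5 a poorer hydride donor. It reasoned that the same group would make the hydroxyl more acidic. The forecaster expected the proton transfer to be cheap and to run ahead of the hydride transfer. It thought that H8-N4 would change before H5-C5. The forecaster thought that the missing metal or acid and the fluorines would both push the barrier up. The forecaster judged that the fluorines resisting hydride loss would place the transition state late. It concluded that the path would run in two stages, with the proton first and the hydride next.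

Now for the calculation itself. Unless something else is named, an energy here is an electronic energy at B3LYP-D3(BJ)/def2-SVP in the gas phase and a barrier is counted from the complex of the two partners. By bond order is meant the Wiberg bond order in the IAO basis.

Where on the path does the transition state lie? The transition state lies at 47% of the stretch of the path in which the bonds change. How high does it stand? The calculation gives a barrier that comes to 37.8 kcal/mol above the complex of the two partners, in electronic energy at ωB97M-V/def2-TZVP//B3LYP-D3(BJ)/def2-SVP in the gas phase. Beside it stands a barrier that comes to 32.2 kcal/mol above the complex of the two partners, in electronic energy at B3LYP-D3(BJ)/def2-SVP in the gas phase. The blind forecast of 36.0 kcal/mol for the barrier in electronic energy above the complex of the two partners at B3LYP-D3(BJ)/def2-SVP in the gas phase lies 3.8 kcal/mol over the calculated value.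

What of H5-C5 and O8-H8 just past that place? The point at 49% of the stretch of the path in which the bonds change has an electronic energy at B3LYP-D3(BJ)/def2-SVP in the gas phase of 32.1 kcal/mol above the complex of the two partners, with 1.51 Å for H5-C9 (bond order 0.34), 1.07 Å for H8-N4 (0.72), 1.29 Å for H5-C5 (0.55), 1.57 Å for O8-H8 (0.16). Where do the bond orders put the transition state between the two ends? The blind forecast that the transition state would be late does not hold: early or late is judged here by the bond orders: on average the four forming and breaking bonds have come 56% of their way at the transition state (early under 40%, late over 60%), which makes it central; the place on the way, in per cent of the stretch, is a second measure.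

Which changes first, H8-N4 or H5-C5? The blind forecast that H8-N4 would change before H5-C5 along the path holds: along the path H5-C5 lags behind H8-N4. H8-N4 reaches half of its change at 32% of the stretch of the path in which the bonds change, and H5-C5 reaches half of its change at 54% of that stretch. Does O8-H8 also run ahead of H5-C5? Along the path H5-C5 lags behind O8-H8. And how does H5-C9 stand beside H8-N4? Along the path H5-C9 lags behind H8-N4.

And the shape of the whole path? The blind forecast that the path would run in two stages does not hold: the path has a single stage.

What is left of H5-C5 and O8-H8 near the close of the stretch? The point at 95% of the stretch of the path in which the bonds change has an electronic energy at B3LYP-D3(BJ)/def2-SVP in the gas phase of 18.6 kcal/mol above the complex of the two partners, with 1.14 Å for H5-C9 (bond order 0.83), 1.02 Å for H8-N4 (0.87), 1.87 Å for H5-C5 (0.08), 1.89 Å for O8-H8 (0.04). Yet the point at 95% of that stretch is not the path's end: its energy stands 5.2 kcal/mol above the minimum at the product end of the path. The calculation finds a reaction energy that comes to 13.4 kcal/mol between the minima at the two ends of the path, in electronic energy at B3LYP-D3(BJ)/def2-SVP in the gas phase.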